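`C=CC[N+:1](=[CH2:6])[O-:3].CC[C:4]#[C:9]C`

Start with the bonds. C6-C9 forms. O3-C4 forms. Those are the two new bonds, and nothing as drawn breaks outright.

Now the partners. One is `C=CC[N+:1](=[CH2:6])[O-:3]`. Here N1 carries the formal positive charge, O3 the negative one, and C6 is a methylene end joined to N1 by a double bond. An allyl group also hangs on N1; its own double bond is not among the reacting atoms. The other partner is `CC[C:4]#[C:9]C`, an alkyne. C4 bears the ethyl group. C9 bears the methyl group.

I connect the ends. C6 goes to C9. O3 goes to C4. The atoms C6, N1 and O3 are already joined in a row, and C4 and C9 are already joined, so a ring closes. The product is `C=CC[N:1]1[CH2:6][C:9](C)=[C:4](CC)[O:3]1`. I check it against the drawing. C6-N1 drops to a single bond. C9-C4 drops to a double bond. The charges on N1 and O3 are gone in the product. The methyl group stays on C9 and the ethyl group stays on C4, next to the ring oxygen. At the transition state the reacting atoms form a ring of five atoms.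

What is open? Where along the path does the transition state lie? Do the bonds change in one go or in separate phases? How high is the top? And where do the two new contacts stand on either side of it?

I need conventions before any number. For the bonds, bond orders are Wiberg bond orders in the IAO basis. For the energies, energies are given in electronic energy at B3LYP-D3(BJ)/def2-SVP in the gas phase, unless something else is named, and a barrier is counted from the complex of the two partners.

I begin on the reactant side of the path and look at the two gaps, from C6 to C9 and from O3 to C4. In the calculation, at 27% of the stretch of the path in which the bonds change the electronic energy at B3LYP-D3(BJ)/def2-SVP in the gas phase is 15.6 kcal/mol above the complex of the two partners, with C6-C9 at 2.36 Å (bond order 0.18), O3-C4 at 2.29 Å (0.16).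

Next I want the position of the top itself. The computed path shows that the transition state lies at 40% of the stretch of the path in which the bonds change. As a verdict on that position, judged by how far the bond changes have come, the transition state is early.

Now the question of phases. On this, along the path the bonds change in one stage.

I also want a marker for each new bond on its own. For the carbon-carbon contact, C6-C9 reaches half of its change at 50% of the stretch of the path in which the bonds change. For the oxygen-carbon contact, O3-C4 reaches half of its change at 59% of that stretch.

Then I step over to the product side and look at the same two contacts again. There, at 73% of the stretch of the path in which the bonds change the electronic energy at B3LYP-D3(BJ)/def2-SVP in the gas phase is 2.1 kcal/mol below the complex of the two partners, with C6-C9 at 1.72 Å (bond order 0.83), O3-C4 at 1.84 Å (0.68).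

What remains is the height. The top of this path corresponds to a barrier in electronic energy above the complex of the two partners at B3LYP-D3(BJ)/def2-SVP in the gas phase that comes to 17.4 kcal/mol. On the same geometries, the second treatment yields a barrier in electronic energy above the complex of the two partners at ωB97M-V/def2-TZVP//B3LYP-D3(BJ)/def2-SVP in the gas phase that comes to 19.8 kcal/mol.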